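The forecaster thought of a unimolecular elimination at a single carbon on seeing `CC(CO)[NH:8][CH2:3][CH3:4]`. The structures as drawn show what must happen. C3 sits between the nitrogen N8 and the methyl carbon C4, and it carries the hydrogen H3. On the product side stand `[H]/[C-:3]=[NH+:8]/C(C)CO` and methane, `[CH4:4]`. Three bonds are involved in the making and breaking. C3-C4 breaks, C3-H3 breaks, and C4-H3 forms. The three reacting atoms C3, C4 and H3 make up a ring of three atoms at the transition state. The branched substituent on N8, with its hydroxymethyl group, appears unchanged on both sides of the equation.

The forecaster reasoned that the amino group alone would make the step feasible. It reasoned that the lone pair on nitrogen would feed into the vacant orbital developing on the neighbouring carbon as the methyl group departs. The forecaster pictured the rest of the molecule as a spectator. On the energy, the forecaster argued that two strong sigma bonds would be given up, and that only one new bond to hydrogen plus a partial pi interaction would be won in return. It reasoned that donation from nitrogen should ease this cost somewhat, so the barrier was still expected to lie above those of ordinary reactions. The forecaster thought that a step so costly in energy should have a transition state like its products. The carbon-carbon bond was therefore expected to be stretched toward cleavage, and the new bond from the methyl carbon to hydrogen was expected to be fairly short already. On these grounds the transition state should be late, in the forecaster's view.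

The geometry comes next. At the start the calculation gives a C3-C4 distance of 1.53 Å at the reactant end of the path and a C3-H3 distance of 1.10 Å. At the saddle point it finds C4-H3 at 1.50 Å and C3-H3 at 1.19 Å and C3-C4 at 2.32 Å at the transition state. The new bond ends as a C4-H3 distance of 1.10 Å at the product end of the path. Between the two bonds to H3, C4-H3 at the transition state, 1.50 Å, is longer than C3-H3, 1.19 Å. The saddle point carries a single imaginary frequency of 1141i cm-1, and in that motion C4-H3 makes up 81% of the stretching of the three forming and breaking bonds in the imaginary mode, while C3-C4 makes up 1% of the stretching of the three forming and breaking bonds in the imaginary mode.

How far each bond has changed is a matter of bond orders. Throughout, charges are IAO charges and bond orders are Wiberg bond orders in the IAO basis, at B3LYP-D3(BJ)/def2-SVP. The calculation gives a C3-C4 bond order of 0.54 at the transition state and a C3-H3 bond order of 0.67, and for the new bond a C4-H3 bond order of 0.28. The bond to nitrogen shows a C3-N8 bond order of 1.37. Expressed as progress, C3-C4 has made 47% of its change in bond order, and C3-H3 has made 30% of its change in bond order. For the bond to the methyl carbon, C4-H3 has made 29% of its change in bond order. Over all three, on average the three forming and breaking bonds stand at 35% of their change in bond order. The charges tell where the electrons sit: the calculation has C4 with a charge of -0.40 e at the reactant end of the path and then C4 with a charge of -0.55 e at the transition state. For the carbon next to nitrogen it gives C3 with a charge of -0.12 e at the reactant end of the path and C3 with a charge of -0.25 e at the transition state. As for the course of the reaction, the path has a single stage.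

The remaining question is the height of the climb. For the energies, barriers are counted from the minimum at the reactant end of the path; unless something else is named they are given in electronic energy, in the gas phase, at ωB97M-V/def2-TZVP//B3LYP-D3(BJ)/def2-SVP. The calculation gives a barrier of 82.1 kcal/mol in electronic energy above the minimum at the reactant end of the path at ωB97M-V/def2-TZVP//B3LYP-D3(BJ)/def2-SVP in the gas phase. For the step as a whole it gives a reaction energy of 49.4 kcal/mol in electronic energy between the minima at the two ends of the path at ωB97M-V/def2-TZVP//B3LYP-D3(BJ)/def2-SVP in the gas phase.

The verdicts are taken item by item. On the barrier: the blind forecast of 78.0 kcal/mol for the barrier in electronic energy above the minimum at the reactant end of the path at ωB97M-V/def2-TZVP//B3LYP-D3(BJ)/def2-SVP in the gas phase came out 4.1 kcal/mol too low. On the new bond to hydrogen: the blind forecast of 1.35 Å for C4-H3 at the transition state came out 0.15 Å too short, which counts as a hit. On the breaking carbon-carbon bond: the forecast of 2.15 Å for C3-C4 came out 0.17 Å too short. On the position of the saddle point along the path: the blind forecast that the transition state would be late does not hold: the transition state is early.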